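`[CH:8]#[N+:3][S-:4].C/[CH:2]=[N:5]/C`

What does swapping the hydrogen on C8 for a trifluoromethyl group do to this ring closure?

The one change is the group on C8: a hydrogen in one member, a trifluoromethyl group in the other. Compare `C#[N+][S-]` with `FC(F)(F)C#[N+][S-]`; the other molecule, `C/C=N/C`, is identical in both members. Now look at the reaction as drawn for the trifluoromethyl member: `FC(F)(F)[C:8]#[N+:3][S-:4].C/[CH:2]=[N:5]/C>>C[C@H:2]1[S:4][N:3]=[C:8](C(F)(F)F)[N:5]1C`. Two bonds form, C8-N5 and S4-C2, while C8-N3 drops to a double bond and N5-C2 drops to a single bond. The product is a five-membered ring. The group that was changed therefore sits directly on C8, an atom that takes on a new bond.

That leaves several questions open. How high is the barrier in each member? At each transition state, how long is each new bond, and how far has it come? Where does the step end?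

Begin with the barrier. What follows is electronic energy at ωB97M-V/def2-TZVP on geometries from B3LYP-D3(BJ)/def2-SVP in the gas phase wherever nothing else is named, with each barrier counted from the separated molecules. In the calculation, from the hydrogen member to the trifluoromethyl member the barrier in electronic energy above the separated molecules at ωB97M-V/def2-TZVP//B3LYP-D3(BJ)/def2-SVP in the gas phase goes down by 6.2 kcal/mol, from 3.7 kcal/mol to -2.5 kcal/mol.

Now take the two transition states, one bond at a time. Start at the carbon that carries the change: how long is C8-N5 in each member? In the optimised structures, C8-N5 at the transition state of the hydrogen member, 2.05 Å, is longer than that bond at the transition state of the trifluoromethyl member, 2.00 Å. To follow its progress we need a measure, and by bond order is meant the Wiberg bond order in the IAO basis, at B3LYP-D3(BJ)/def2-SVP. How far has this bond come? As computed, the share of its change in bond order that C8-N5 has made at the transition state of the hydrogen member, 26%, and that at the transition state of the trifluoromethyl member, 25%, are about the same.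

Turn to S4-C2, the bond that closes the ring. How far has it come? Here the calculation has the share of its change in bond order that S4-C2 has made at the transition state of the hydrogen member, 14%, is larger than that at the transition state of the trifluoromethyl member, 7%. Within one member we can also compare the two new bonds: at the transition state of the trifluoromethyl member, C8-N5 is further along than S4-C2. And where do these saddle points stand on the path? The answer from the calculation is that the transition state is early in both members.

Where does each member end up once the ring is closed? By the calculation, the reaction energy in electronic energy between the separate, relaxed molecules of the two sides at ωB97M-V/def2-TZVP//B3LYP-D3(BJ)/def2-SVP in the gas phase for the hydrogen member, -49.0 kcal/mol, is higher than that for the trifluoromethyl member, -56.3 kcal/mol. For the barriers with the method that made the geometries, the barrier in electronic energy above the separated molecules at B3LYP-D3(BJ)/def2-SVP in the gas phase for the hydrogen member, -0.1 kcal/mol, is higher than that for the trifluoromethyl member, -6.6 kcal/mol.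

One distance remains. How long is S4-C2 at each saddle point? At those optimised geometries, S4-C2 at the transition state of the trifluoromethyl member, 3.40 Å, is longer than that bond at the transition state of the hydrogen member, 3.05 Å. Does that distance go along with the barrier in this pair?

In this pair the lower barrier in electronic energy above the separated molecules at ωB97M-V/def2-TZVP//B3LYP-D3(BJ)/def2-SVP in the gas phase goes with the longer S4-C2 distance at the transition state.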